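The bonds to make and break carry their atom labels in `C/[N:5]=[N+:4](\C)[N-:3]C.C1[CH:9]=[CH:1]1>>C[N:5]1[N:4](C)[N:3](C)[C@H:1]2C[C@@H:9]12`. The step drawn here, read from left to right, is a 1,3-dipolar cycloaddition of an azimine to an alkene. N5-C9 and N3-C1 are the two bonds that form. N5-N4 drops to a single bond, and C9-C1 drops to a single bond. The azimine is an open chain of three nitrogens, N5, N4 and N3, with a methyl group on each; N5 is double-bonded to N4, N4 bears the formal plus charge and N3 the formal minus charge. The alkene is a three-membered ring: C9 and C1 are double-bonded, each bears one hydrogen, and a methylene group joins them. The product carries no formal charges, and C9-C1 is shared by two rings: the ring of the three nitrogens with C9 and C1, and the ring of the methylene carbon with C9 and C1. At the saddle point the reacting atoms form a ring of five atoms, in the exo shape. A barrier is counted from the separated molecules; every barrier here is an electronic energy at B3LYP-D3(BJ)/def2-SVP; the geometries are those optimised in the gas phase, and a solvent model enters by single-point energies on them. For this step the calculation gives a barrier of 8.3 kcal/mol in the gas phase and of 9.5 kcal/mol in a conductor-like polarizable continuum model of toluene, a shift of +1.2 kcal/mol with the change of medium. In the class as counted, 203 steps, the median of the shifts is +2.3 kcal/mol, and +1.0 kcal/mol to +3.5 kcal/mol is the span of eight in ten; this step, itself counted, lies within that span. For a further step that belongs to this class, the estimate of the barrier in the conductor-like model of toluene is the value in the gas phase plus 2.3 kcal/mol, plus or minus 1.3 kcal/mol (so far does the span reach from its median); that margin is on the change of medium alone; at 1.3 kcal/mol the margin is over half of the median's 2.3 kcal/mol: the rule says which way the barrier shifts rather than how far. Taking this step as the case, 8.3 kcal/mol plus 2.3 kcal/mol is 10.6 kcal/mol; computed in the conductor-like model of toluene, the barrier is 9.5 kcal/mol; the gap, 1.1 kcal/mol, lies inside the margin; had nothing been added, 1.2 kcal/mol would lie between the two.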